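In `CC[C:6]#[N+:9][N-:5]C.C[CH:3]=[O:8]>>CC[C:6]1=[N:9][N:5](C)[C@@H:3](C)[O:8]1`, an ethyl group sits on C6, a methyl group sits on N5, and a methyl group and a hydrogen sit on C3. The step drawn here, read from left to right, is a 1,3-dipolar cycloaddition of a nitrile imine to a carbonyl group.

The first partner, `CC[C:6]#[N+:9][N-:5]C`, holds the reacting chain C6, N9, N5. C6 is joined to N9 by a triple bond, and N9 is joined to N5 by a single bond. A formal plus charge is drawn on N9 and a formal minus charge on N5. C6 bears no hydrogen: its one substituent is the ethyl group, attached through its methylene carbon. N5 likewise has one substituent, the methyl group. The second partner, `C[CH:3]=[O:8]`, is acetaldehyde. Its carbonyl group consists of C3 and O8, joined by a double bond. C3 bears the methyl group and the hydrogen, and O8 bears no substituent.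

The two ends of the chain are C6 and N5, and they meet the two atoms of the carbonyl group. C6-O8 forms between the carbon end of the chain and the carbonyl oxygen. N5-C3 forms between the nitrogen end of the chain and the carbonyl carbon. Each partner thus gains a link to the other at both of its reacting ends, so a ring closes. The product, `CC[C:6]1=[N:9][N:5](C)[C@@H:3](C)[O:8]1`, has a five-membered ring made up of O8, C6, N9, N5 and C3.

Within that ring, C6-N9 drops to a double bond and O8-C3 drops to a single bond. N9-N5 is drawn as a single bond on both sides of the arrow. No pair of atoms bonded in the partners is drawn as separated in the product, and the formal charges on N9 and N5 no longer appear there. The ethyl group stays on C6 and the methyl group stays on N5. In the product, C6 is bonded to the ethyl group, O8 and N9, while N5 is bonded to the methyl group, N9 and C3. C3 carries four different substituents, namely O8, N5, the methyl group and the hydrogen, and it is drawn as a stereocentre with a defined configuration.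

A bond's progress is the share made of its change in Wiberg bond order from end to end of the path; the energies, electronic, in the gas phase, at B3LYP-D3(BJ)/def2-SVP, count from the complex of the two partners. This step's barrier is 7.6 kcal/mol and its reaction energy -47.3 kcal/mol. The saddle point in numbers: C6-O8 2.21 Å (bond order 0.18) and N5-C3 2.11 Å (bond order 0.33). The 66 steps of its class, computed alike, have a median of 26% for how far the two forming bonds have come at the saddle point, and eight of ten lie between 24% and 29%; here it is 25% on the mean: this step lies at the lower edge of that span, within a point of its end. Halved at the median of their reaction energies, -43.4 kcal/mol, these steps show a median of 26% at the saddle points of the more downhill half and of 26% in the other half: within a point of each other: in this class the two halves do not part; this step is of the more downhill half. Its class beside two others computed alike, in the order of their median reaction energies; each gives that median and the median of how far the bonds have come at the saddle points: this step's class, 66 steps: -43.4 kcal/mol, 26%; a concerted [3,3] rearrangement of an O-allylic thiono compound to the S-allylic thiolo compound, 205 steps: -11.7 kcal/mol, 42%; a 1,3-dipolar cycloaddition of a nitrone to a carbonyl group, 35 steps: -6.6 kcal/mol, 47%. On a next step of this step's class allow for 3 points to either side of the class's median: eight of ten or more of its steps lie within that.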